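Each reacting atom carries one group in the reaction `CC(C)(C)[C:5]#[N+:8][N-:2]C.Br[C:6]#[CH:3]>>CC(C)(C)[c:5]1[n:8][n:2](C)[cH:3][c:6]1Br`: a tert-butyl group on C5, a methyl group on N2, a bromine atom on C6 and a hydrogen atom on C3. The step drawn here, read from left to right, is a 1,3-dipolar cycloaddition of a nitrile imine to an alkyne. The nitrile imine `C[N-:2][N+:8]#[C:5]C(C)(C)C` is a chain of three atoms, C5, N8 and N2. C5 is triply bonded to N8, N8 bears a formal positive charge, and N2 bears a formal negative charge. The alkyne `[CH:3]#[C:6]Br` is bromoacetylene, with a triple bond between C6 and C3. Two bonds form: C5-C6 joins the carbon end of the chain to the bromine-bearing alkyne carbon, and N2-C3 joins the nitrogen end to the alkyne carbon that bears the hydrogen. The product `C[n:2]1[cH:3][c:6](Br)[c:5](C(C)(C)C)[n:8]1` is a pyrazole, a five-membered ring of C5, N8, N2, C3 and C6 with no formal charges. In one drawn form of that ring, C5-N8 and C6-C3, each triple in the reactants, are double bonds. A barrier is counted from the separated molecules; the structures are the gas-phase ones throughout, and a solvent model is laid on them in single-point calculations; barriers are told in electronic energy, at B3LYP-D3(BJ)/def2-SVP. This step has a barrier of 2.5 kcal/mol in the gas phase and one of 3.4 kcal/mol in a conductor-like polarizable continuum model of toluene: the change of medium shifts the barrier by +0.9 kcal/mol. Looking at all 341 counted steps of this class, the median shift of the barrier is +1.2 kcal/mol; eight of ten lie between +0.8 kcal/mol and +1.7 kcal/mol; this step belongs to those counted and lies within that span. With a further step of the class in view, add 1.2 kcal/mol to its barrier in the gas phase to estimate the one in the conductor-like model of toluene; that estimate has a margin of 0.5 kcal/mol, the farthest that the span runs from its median; what the margin covers is the shift's spread among the counted steps, not a model's error. For the step at hand, 2.5 kcal/mol plus 1.2 kcal/mol gives 3.7 kcal/mol; the calculation in the conductor-like model of toluene gives 3.4 kcal/mol; the gap, 0.3 kcal/mol, lies inside the margin; had nothing been added, 0.9 kcal/mol would lie between the two.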